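Which bonds have to be made and broken in `C[C:1](C)=[O+:3][O-:9].FC(F)C[OH:5]>>C[C:1](C)([O:3][OH:9])[O:5]CC(F)F`?

The step drawn here, read from left to right, is an addition of the O-H bond of a single water or alcohol molecule across a carbonyl oxide, computed in the gas phase.

Start with the labels: C1-O5 forms, O9-H5 forms and O5-H5 breaks, and H5 passes from O5 to O9. On the left, the carbonyl oxide is a chain of three atoms, C1, O3 and O9. C1 carries two methyl groups and has no hydrogen. C1-O3 is drawn as a double bond, with the formal positive charge on O3 and the formal negative charge on O9. The alcohol has O5 at its end, bonded to H5 and to a methylene group, and that methylene group is attached to a carbon bearing two fluorine atoms and one hydrogen.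

On the right stands one neutral molecule, with the formal charges of O3 and O9 gone. C1-O3 drops to a single bond. C1 has four single bonds, to the two methyl groups, to O3 and to O5. O5 is an ether oxygen between C1 and the methylene group. O3 links C1 to O9, and O9 carries the former H5 at the end of a hydroperoxide group.

All energies are electronic energies in the gas phase; a reaction energy is the difference between the separate, relaxed molecules of the two sides; both levels are run on one set of geometries, from B3LYP-D3(BJ)/def2-SVP. From B3LYP-D3(BJ)/def2-SVP to B3LYP-D3(BJ)/def2-TZVP this step's reaction energy goes from -41.1 kcal/mol to -33.2 kcal/mol; the shift is +7.9 kcal/mol. Among the 95 steps counted for this class, the median shift is +8.8 kcal/mol and eight of ten fall between +6.6 kcal/mol and +10.3 kcal/mol; this step, one of those counted, lies inside that span. With a further step of this class in hand, add 8.8 kcal/mol to its reaction energy at B3LYP-D3(BJ)/def2-SVP to estimate the one at B3LYP-D3(BJ)/def2-TZVP, give or take 2.2 kcal/mol, as far as that span reaches from the median; the margin tells how well the one level can stand in for the other in this class, not how accurate either is. Applied to this step, the rule turns -41.1 kcal/mol into -32.3 kcal/mol (plus 8.8 kcal/mol); the value computed at B3LYP-D3(BJ)/def2-TZVP is -33.2 kcal/mol; the two values lie 0.9 kcal/mol apart, inside the margin.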